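`C[n:1]1[n:9][n:4][c:8](CC(F)(F)F)[n:6]1`

A methyl group sits on N1 and a trifluoroethyl group on C8, attached through its methylene carbon, and these are the only two substituents on the ring. The step as drawn is `C[n:1]1[n:9][n:4][c:8](CC(F)(F)F)[n:6]1>>C[N-:1][N+:6]#[C:8]CC(F)(F)F.[N:9]#[N:4]`. As drawn, from left to right, this step is a loss of dinitrogen from a 2,5-disubstituted tetrazole to a nitrile imine.

The starting material `C[n:1]1[n:9][n:4][c:8](CC(F)(F)F)[n:6]1` is a five-membered ring of four nitrogens and one carbon, with no formal charge on any ring atom. Going round from the methyl-bearing atom, the ring reads N1, N9, N4, C8, N6, and then closes back onto N1. N1 has N9 and N6 as ring neighbours, and C8 has N4 and N6. N9, N4 and N6 carry no substituent. Two bonds break: C8-N4 and N1-N9. Each of them ties one atom of the pair N9 and N4 to the rest of the ring, and with both broken that pair leaves as `[N:9]#[N:4]`, where N9-N4 is drawn as a triple bond. What remains is the open chain `C[N-:1][N+:6]#[C:8]CC(F)(F)F`, with N1, N6 and C8 in a row and no ring left. C8-N6 is drawn there as a triple bond, N6 bears a formal positive charge, and N1 bears a formal negative charge beside its methyl group. N1 and N6 remain bonded to each other, and C8 keeps its methylene carbon with the trifluoromethyl group on it. One molecule stands on the left of the arrow and two on the right.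

The geometries come from B3LYP-D3(BJ)/def2-SVP; the barriers, electronic energies in the gas phase, count from the reactant at its lowest located minimum. At B3LYP-D3(BJ)/def2-SVP this step's barrier is 45.1 kcal/mol, at B3LYP-D3(BJ)/def2-TZVP 41.6 kcal/mol: a move by -3.5 kcal/mol. Over 171 steps of the class, computed alike, that change has a median of -3.5 kcal/mol; its middle eight tenths run from -3.8 kcal/mol to -3.1 kcal/mol: this step lies inside that span. For a next step of this class computed alike: add the class's median to the barrier at B3LYP-D3(BJ)/def2-SVP and allow for 0.4 kcal/mol: in eight of ten or more of these steps the sum lay that near the barrier at B3LYP-D3(BJ)/def2-TZVP. For this step the sum is 41.6 kcal/mol and the barrier at B3LYP-D3(BJ)/def2-TZVP 41.6 kcal/mol: 0.0 kcal/mol apart, within the allowance; without the median added the miss is 3.5 kcal/mol; this step is itself among the 171 steps counted.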